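The two reactants are `[CH2:6]=[CH2:3]` and `N[C:8]#[C:7]O`. In the first, C6 and C3 share a double bond and carry only hydrogen atoms; H6 sits on C6 and H3 on C3. In the second, C8 and C7 share a triple bond, with an amino group on C8 and a hydroxy group on C7. The products are `[CH:6]#[CH:3]` and `N/[CH:8]=[CH:7]\O`. Setting the two sides next to each other shows four bonds to hydrogen that change. C6-H6 breaks and C3-H3 breaks in the hydrocarbon. C8-H6 forms and C7-H3 forms on the substituted partner. The carbon-carbon bond of the hydrogen-giving partner is drawn double in the reactant and triple in the product, while that of the receiving partner is drawn triple in the reactant and double in the product. The six reacting atoms C6, H6, C8, C7, H3 and C3 make up a six-membered ring at the transition state, and both transferred hydrogen atoms stand on the same side of the new double bond in the product.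

From the structures alone, the forecaster reasoned that a double hydrogen transfer between such partners should be hard. It thought that the amino and hydroxy groups would enrich the triple bond and ease the transfer somewhat, so that the barrier should come out a little below that of an unsubstituted case. The forecaster argued that the amino group on C8 would push electron density onto C7. It therefore expected C7 to be the more nucleophilic carbon, and it expected C7-H3 to be further developed than the breaking bond C6-H6. The forecaster pictured C7-H3 as a short contact at the transition state, and it expected C6-H6 to be stretched only moderately.

What do the four bonds to hydrogen look like at the saddle point? The calculation gives lengths of 1.35 Å for C7-H3 and 1.41 Å for C8-H6 and 1.36 Å for C3-H3 and 1.32 Å for C6-H6 at the transition state. For the forming bond at the hydroxy-bearing carbon, the forecast of 1.28 Å for C7-H3 came out 0.07 Å too short, which counts as a hit. For the breaking bond on the other side of the ring, the forecast of 1.34 Å for C6-H6 came out 0.02 Å too long, which counts as a hit.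

How far has each bond come? Here charges are IAO charges and bond orders are Wiberg bond orders in the IAO basis, at B3LYP-D3(BJ)/def2-SVP on the data set's geometries. On the side of H3, C3-H3 stands at 51% of its change in bond order at the transition state, and C7-H3 stands at 49% of its change in bond order. On the side of H6, C6-H6 stands at 46% of its change in bond order, and C8-H6 stands at 43% of its change in bond order. Within the pair around H3, C3-H3 and C7-H3 are about equally far along at the transition state; within the pair around H6, at the transition state, C6-H6 and C8-H6 are about equally far along. The two carbon-carbon bonds show a bond order of 2.30 for C3-C6 at the transition state and a bond order of 2.03 for C7-C8. For the ring as a whole the calculation gives a synchronicity of 0.96 at the transition state, and the saddle point is central. On the comparison that the substituents were meant to decide: the blind forecast that C7-H3 would be further along than C6-H6 at the transition state stays open: the calculation does not settle it.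

Is charge built up on the transferred hydrogen atoms? The calculation gives a charge of 0.12 e on H3 at the transition state and a charge of 0.13 e on H6.

Now the energies, for which what follows is electronic energy at B3LYP-D3/TZVP in the gas phase wherever nothing else is named, with each barrier counted from the separate reactants, each as the data set optimised it on its own. The energies are the RGD1 data set's own, at B3LYP-D3/TZVP; the set assigned the saddle point to this reaction with a trained classifier and reports no path followed from it at a DFT level; bond orders and charges are ours, at B3LYP-D3(BJ)/def2-SVP on the data set's geometries. The calculation gives a barrier of 54.5 kcal/mol in electronic energy at B3LYP-D3/TZVP in the gas phase (above the separate reactants, each as the data set optimised it on its own). On this height, the blind forecast of 46.0 kcal/mol for the barrier in electronic energy at B3LYP-D3/TZVP in the gas phase (above the separate reactants, each as the data set optimised it on its own) came out 8.5 kcal/mol too low. The comparison of the two sides comes out as a reaction energy of -9.3 kcal/mol in electronic energy at B3LYP-D3/TZVP in the gas phase (between the molecules of the two sides, each as the data set optimised it on its own). For the way back the calculation gives a reverse barrier of 63.9 kcal/mol in electronic energy at B3LYP-D3/TZVP in the gas phase (above the separate products, each as the data set optimised it on its own).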